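Look at the two reactants with me, `C=[N:1][CH:9]=O` and `C[NH:4][CH3:6]`, and at the products, `C[NH:4][CH:9]=O` and `C=[N:1][CH3:6]`. The forecaster thought at once of two groups trading places between two nitrogen atoms. What has to change? C6-N1 forms and N4-C9 forms. C6-N4 breaks and C9-N1 breaks. The four reacting atoms make a ring of four atoms at the transition state.

How did the reasoning go on from there? The forecaster reasoned that no cyclic flow of electrons would help such an exchange. It reasoned that the methyl carbon would have to take up one nitrogen while the other nitrogen keeps hold of it, and it thought that a saturated carbon would resist this strongly. The forecaster judged the formyl carbon to be the friendlier partner, since its carbonyl group could accept the amine nitrogen and release the imine nitrogen. The forecaster concluded that the two partial bonds to the formyl carbon could be stretched without much cost. It expected the breaking one of these two to be somewhat the longer. The methyl part was expected to make the barrier, and the forecaster expected that barrier to be very high. What of the position of the transition state? The forecaster argued that the products should be the more stable side, which it thought would shift the transition state a little toward the reactants. For an exchange of two bonds against two it expected a central transition state all the same.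

Now you turn to the saddle point itself. Where do the four distances stand? The calculation gives lengths of 2.10 Å for C6-N1 and 1.52 Å for N4-C9 and 2.16 Å for C6-N4 and 1.57 Å for C9-N1 at the transition state. Set the two forming bonds side by side: N4-C9 at the transition state, 1.52 Å, is shorter than C6-N1, 2.10 Å. Do the same for the two breaking bonds: C9-N1 at the transition state, 1.57 Å, is shorter than C6-N4, 2.16 Å.

Lengths are one view, and you want a second one. A word on definitions: bond orders are Wiberg bond orders in the IAO basis and charges are IAO charges, at B3LYP-D3(BJ)/def2-SVP on the data set's geometries. On the forming pair, the bond order of C6-N1 at the transition state, 0.44, is smaller than that of N4-C9, 0.82. On the breaking pair, the bond order of C6-N4 at the transition state, 0.43, is smaller than that of C9-N1, 0.75. How far has each bond come? At the formyl carbon, N4-C9 has made 66% of its change in bond order at the transition state, and C9-N1 has made 30% of its change in bond order. At the methyl carbon, C6-N1 has made 42% of its change in bond order, and C6-N4 has made 58% of its change in bond order. For the four bonds as a set, on average the four forming and breaking bonds stand at 49% of their change in bond order. The calculation also gives a synchronicity of 0.82 at the transition state.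

Now you need energies, and with them a convention: unless something else is named, an energy here is an electronic energy at B3LYP-D3/TZVP in the gas phase, and a barrier is counted from the separate reactants, each as the data set optimised it on its own. The saddle point and the energies, at B3LYP-D3/TZVP, come from the RGD1 data set, which assigned the saddle point to this reaction with a trained classifier and reports no path followed from it at a DFT level; ours, on the data set's geometries, are the bond orders and charges, at B3LYP-D3(BJ)/def2-SVP. How high is the climb? The calculation gives a barrier of 71.4 kcal/mol in electronic energy at B3LYP-D3/TZVP in the gas phase (above the separate reactants, each as the data set optimised it on its own). Between the two sides it gives a -16.9 kcal/mol reaction energy in electronic energy at B3LYP-D3/TZVP in the gas phase (between the molecules of the two sides, each as the data set optimised it on its own). For the way back it gives an 88.3 kcal/mol reverse barrier in electronic energy at B3LYP-D3/TZVP in the gas phase (above the separate products, each as the data set optimised it on its own).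

That leaves the verdicts, item by item. On the barrier: the blind forecast of 60.0 kcal/mol for the barrier in electronic energy at B3LYP-D3/TZVP in the gas phase (above the separate reactants, each as the data set optimised it on its own) came out 11.4 kcal/mol too low. On the forming bond at the formyl carbon: the blind forecast of 1.85 Å for N4-C9 at the transition state came out 0.33 Å too long. On the breaking bond at the same carbon: the forecast of 1.95 Å for C9-N1 came out 0.38 Å too long. On the position of the saddle point: the blind forecast that the transition state would be central holds: the saddle point is central.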